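A methyl group and one hydrogen sit on each end carbon of the chain in `C/[CH:7]=[CH:9]/[CH:8]=[CH:1]/C.C1CC[C:3](=[S:4])C1>>C[C@@H:7]1[CH:9]=[CH:8][C@H:1](C)[S:4][C:3]12CCCC2`: C7 and C1 are the outer atoms of `C/[CH:7]=[CH:9]/[CH:8]=[CH:1]/C`, a hexadiene with both double bonds drawn trans, and C9 and C8 between them carry one hydrogen each. The other molecule, `[S:4]=[C:3]1CCCC1`, is cyclopentanethione: a five-membered carbon ring whose C3 carries a double-bonded sulfur, S4, and has a ring methylene group on either side. S4 bears no other group.

The step drawn here, read from left to right, is a hetero-Diels-Alder reaction of a diene with a thiocarbonyl compound.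

Two bonds form: C7-C3 joins one diene end to the thiocarbonyl carbon, and C1-S4 joins the other diene end to the sulfur. C3-S4 drops to a single bond, as do C7-C9 and C8-C1, while C9-C8 rises to a double bond. In `C[C@@H:7]1[CH:9]=[CH:8][C@H:1](C)[S:4][C:3]12CCCC2` the new ring has six members, five carbons and one sulfur; C3 is shared with the five-membered ring, and C7 and C1 are now stereocentres, each drawn with a defined configuration.

Counted from the separated molecules: electronic energies, gas phase, geometries from B3LYP-D3(BJ)/def2-SVP throughout. At M06-2X/def2-TZVP this step's barrier is 15.9 kcal/mol, at ωB97M-V/def2-TZVP 16.7 kcal/mol: a move by +0.8 kcal/mol. In its class 148 steps are computed alike, median move +0.6 kcal/mol; eight of ten moves range from -0.5 kcal/mol to +1.2 kcal/mol: this step lies inside that span. Here the allowance outweighs the class's median move, +0.6 kcal/mol; what carries over to a next step computed alike is the barrier at M06-2X/def2-TZVP plus the class's median, with an allowance of 1.1 kcal/mol, as an estimate of the barrier at ωB97M-V/def2-TZVP: no fewer than eight of ten counted steps lay within the allowance. 0.8 kcal/mol is this step's miss with nothing added, 0.2 kcal/mol its miss with the median added (15.9 kcal/mol gives 16.5 kcal/mol, against 16.7 kcal/mol at ωB97M-V/def2-TZVP); the second is within the allowance. The 148 steps counted include this step.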